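`[H]/[N:7]=[C:9](/[C:2](O)=[CH:10]\[CH3:6])[CH2:1]O`

Reading the groups off the drawing: C9 bears a hydroxymethyl group through C1 and the imine nitrogen N7, which carries one hydrogen; next door, C2 bears a hydroxyl group and a double bond to C10, and C10 bears a methyl group, C6, whose hydrogens include H6. The reaction as drawn: `[H]/[N:7]=[C:9](/[C:2](O)=[CH:10]\[CH3:6])[CH2:1]O>>O[CH3:1].O[C:2](=[C:9]=[NH:7])[CH:10]=[CH2:6]`. In this step, as in every member of its class, a carbon-hydrogen bond forms, a carbon-carbon bond breaks, a carbon-hydrogen bond breaks, two carbon-carbon single bonds become double bonds and a carbon-carbon double bond becomes a single bond; the members are steps that start from one molecule, all from two public data sets and recomputed here. Membership goes by the changing bonds and by which of them share an atom, not by what else the molecule bears; the largest member has 9 non-hydrogen atoms.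

The reactant is one open-chain molecule, an imine at C9 joined to an enol at C2 and C10, and it gives two molecules, methanol and a ketenimine. C6-H6 breaks and C1-H6 forms. C1-C9 breaks, which cuts the hydroxymethyl carbon off the chain. C2-C9 rises to a double bond, C6-C10 rises to a double bond, and C2-C10 drops to a single bond. At the saddle point six of the seven named atoms form a ring, C1, H6, C6, C10, C2 and C9, and N7 lies outside it. What is new in the products: C1 now bears three hydrogens and its hydroxyl group, C9 has double bonds on both sides, to C2 and to N7, and C6 and C10 make a vinyl group on C2.

In this class one molecule passes through the saddle point; its barriers here are measured from the minimum at the reactant end of the path, at B3LYP-D3(BJ)/def2-SVP, gas phase, on that level's own geometries and harmonic frequencies. To the electronic barrier is added the change in zero-point energy, the energy that a molecule's vibrations keep even at absolute zero. In electronic energy the barrier is 90.0 kcal/mol, with zero-point energy 84.1 kcal/mol: this step's correction comes to -5.9 kcal/mol. The class is counted over 30 steps: their median correction is -4.6 kcal/mol, and four in five of them fall between -5.7 kcal/mol and -3.9 kcal/mol; the step told here lies under that range. On a further step of the class take 4.6 kcal/mol off the electronic barrier and keep a margin of 1.1 kcal/mol: that held in at least four of five counted steps. For this step the median correction gives 85.4 kcal/mol, the computed barrier 84.1 kcal/mol: a gap of 1.3 kcal/mol, outside the margin. B3LYP-D3(BJ)/def2-SVP puts this step's electronic barrier too low: on the same geometries ωB97M-V/def2-TZVP gives 98.1 kcal/mol.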